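Student: Which bonds change in this step, and how far can I carry its number over to the next step of the same kind?

Tutor: Start from the drawing, `[CH:7]#[N+:5][NH-:1].CC(=O)N(C)[C:9](C)=[CH2:6]>>CC(=O)N(C)[C@:9]1(C)[CH:7]=[N:5][NH:1][CH2:6]1`. The step drawn here, read from left to right, is a 1,3-dipolar cycloaddition of a nitrile imine to an alkene. The first molecule is a chain of three heavy atoms: C7 bears one hydrogen and is triple-bonded to N5, which carries a positive formal charge, and N5 is bonded to N1, which bears one hydrogen and a negative formal charge. The second molecule is an alkene with the double bond C9-C6. C6 is a methylene end with two hydrogens. C9 bears a methyl group and an amide nitrogen, and that nitrogen carries a further methyl group and an acetyl group. The product is one molecule with a ring of five atoms, running C9, C7, N5, N1, C6 and back to C9. Two bonds form: C7-C9 joins the carbon end of the chain to the substituted alkene carbon, and N1-C6 joins the nitrogen end to the methylene carbon. C9-C6 drops to a single bond, and C7-N5 stands as a double bond in the ring. No bond breaks as drawn, and the product carries no formal charges. C9 ends up holding the methyl group, the amide nitrogen, C6 and C7.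

A reaction energy is the difference between the separate, relaxed molecules of the two sides; the geometries come from B3LYP-D3(BJ)/def2-SVP and stay the same at both levels; the energies are electronic, in the gas phase. This step's reaction energy reads -56.6 kcal/mol at B3LYP-D3(BJ)/def2-SVP and -50.5 kcal/mol at B3LYP-D3(BJ)/def2-TZVP; the shift is +6.1 kcal/mol. Over 323 counted steps of this class, the same change of level shifts the reaction energy by +6.8 kcal/mol in the median, by +5.8 kcal/mol to +9.1 kcal/mol in eight of ten; this step, one of those counted, lies inside that span. On a further step of the class, its reaction energy at B3LYP-D3(BJ)/def2-SVP plus 6.8 kcal/mol stands for the one at B3LYP-D3(BJ)/def2-TZVP, allowing 2.3 kcal/mol (how far that span reaches from its median); such a margin covers the move from one level to the other and says nothing of the error left at the second. Worked on this step, -56.6 kcal/mol plus 6.8 kcal/mol makes -49.8 kcal/mol; the value computed at B3LYP-D3(BJ)/def2-TZVP is -50.5 kcal/mol; the difference, 0.7 kcal/mol, is inside the margin. This step's reaction energy is better taken from ωB97M-V/def2-TZVP, which on the same geometries gives -62.8 kcal/mol.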